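Look at what sits on the reacting atoms in this drawing, reactant on the left and product on the right: `Fc1ccccc1C(c1ccccc1F)[S@@H+:2][SiH2-:9]>>Fc1ccccc1C(c1ccccc1F)[S:2][SiH3:9]`.

As drawn, from left to right, this step is a shift of a hydrogen from sulfur to silicon in the Lewis adduct of a silylene with a single thiol molecule, the second half of the insertion into the S-H bond, computed in the gas phase.

What does S2 carry in the reactant? You count three neighbours, H2, Si9 and one carbon, and S2 bears a formal positive charge. That carbon has one hydrogen of its own and two fluorophenyl rings. Each of these is a six-membered ring with its fluorine on the ring carbon next to the point of attachment, and the two rings are alike as drawn.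

And what does Si9 carry? Its neighbours are S2 and two hydrogens, and it bears a formal negative charge. The two formal charges stand on directly bonded atoms, and the molecule as a whole is neutral.

Which bonds change in the drawing? There are two: S2-H2 breaks, and Si9-H2 forms. You can read the charges against this change as well: H2 starts on the atom with the formal positive charge and ends on the atom with the formal negative charge.

What is new in the product, `Fc1ccccc1C([S:2][SiH3:9])c1ccccc1F`? Si9 now bears three hydrogens, the former H2 among them, S2 bears no hydrogen, and both formal charges are gone.

The geometries come from B3LYP-D3(BJ)/def2-SVP; the barriers, electronic energies in the gas phase, count from the reactant at its lowest located minimum.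

From B3LYP-D3(BJ)/def2-SVP to B3LYP-D3(BJ)/def2-TZVP this step's barrier goes from 16.0 kcal/mol to 16.9 kcal/mol: by +0.9 kcal/mol.

In its class, 141 steps computed alike, the same change comes to +1.1 kcal/mol in the median and to between +0.3 kcal/mol and +1.5 kcal/mol in eight of ten: this step lies inside that span.

What carries over to a next step computed alike is the barrier at B3LYP-D3(BJ)/def2-SVP plus the class's median, with an allowance of 0.8 kcal/mol, as an estimate of the barrier at B3LYP-D3(BJ)/def2-TZVP: of the steps counted, eight of ten or more bear that out.

If nothing is added, this step's barrier at B3LYP-D3(BJ)/def2-SVP is 0.9 kcal/mol off the one at B3LYP-D3(BJ)/def2-TZVP; the sum with the median is 17.1 kcal/mol, 0.2 kcal/mol the distance left: within the allowance.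

This step is itself among the 141 steps counted.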